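Three bonds have to change in `N#C[C:2]1([N+:7](=[O:6])[O-:9])CCCC[CH2:1]1>>N#C[C:2]1=[CH:1]CCCC1.[N:7](=[O:6])[OH:9]`: H1-C1 and C2-N7 break, and H1-O9 forms. As drawn, from left to right, this step is a five-centre loss of nitrous acid from a nitroalkane.

What are you looking at in the reactant? The reactant `N#C[C:2]1([N+:7](=[O:6])[O-:9])CCCC[CH2:1]1` is a saturated six-membered carbon ring. Its C2 carries no hydrogen: it bears a cyano group and the nitro group, bound through N7. What sits on that nitrogen? N7 carries a formal plus charge, O6 is drawn doubly bonded to it, and O9 is drawn singly bonded with a formal minus charge. O9 is the atom that receives H1. Where does H1 come from? It comes from C1, the ring methylene next to C2, which bears H1 and one other hydrogen. What do you get on the other side? You get two molecules. In `N#C[C:2]1=[CH:1]CCCC1`, C1-C2 rises to a double bond in the ring, C1 bears one hydrogen, and C2 bears the cyano group alone. The nitro group departs as `[O:6]=[N:7][OH:9]`, where O9 now bears the former H1.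

Barriers from the reactant at its lowest located minimum, in electronic energy, in the gas phase, on geometries optimised at B3LYP-D3(BJ)/def2-SVP. +4.9 kcal/mol: by so much this step's barrier moves from B3LYP-D3(BJ)/def2-SVP, 41.4 kcal/mol, to ωB97M-V/def2-TZVP, 46.3 kcal/mol. In its class 94 steps are computed alike, median move +3.1 kcal/mol; the middle eight tenths reach from +2.5 kcal/mol to +4.5 kcal/mol: this step lies over the upper end of that span. The barrier at ωB97M-V/def2-TZVP of a next step computed alike is estimated by its barrier at B3LYP-D3(BJ)/def2-SVP with the class's median added, give or take 1.4 kcal/mol: eight of ten or more of the counted steps lay inside. Taken as it is, this step's barrier at B3LYP-D3(BJ)/def2-SVP misses the one at ωB97M-V/def2-TZVP by 4.9 kcal/mol; adding the median gives 44.5 kcal/mol and leaves 1.8 kcal/mol: outside the allowance. This step does not belong to the 94 steps counted.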